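Question: how high is the barrier of the step `C[N:2]1[CH:9]=[C:6](C2CC2)[C:8](=O)[C:1]1=[O:7]>>C/[N:2]=[CH:9]/[C:6](C1CC1)=[C:8]=O.[C-:1]#[O+:7]`, and how many different numbers can be quoted for that one saddle point?

The reactant is built on a five-membered ring with one nitrogen in it. N2 carries a methyl group, C9 carries a hydrogen, and C6 carries a cyclopropyl group. C8 and C1 are neighbouring carbonyl carbons, and C1, with its oxygen O7, is bonded to N2 and to C8. As drawn, N2-C1 breaks and C1-C8 breaks, which frees C1 and O7 as carbon monoxide and leaves an open chain. In that chain N2-C9 rises to a double bond, C6-C9 drops to a single bond, and C8-C6 rises to a double bond, while in the carbon monoxide C1-O7 rises to a triple bond.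

The step drawn here, read from left to right, is a loss of carbon monoxide from a pyrrole-2,3-dione to an imidoylketene.

How high is the saddle point on the way there, how does its height depend on the kind of energy, and from which minimum is it counted?

Here the level is ωB97M-V/def2-TZVP//B3LYP-D3(BJ)/def2-SVP in the gas phase, energies are told in electronic energy and a barrier is measured from the reactant at its lowest located minimum, save where something else is named. In bare electronic energy, the step has a barrier of 44.3 kcal/mol at ωB97M-V/def2-TZVP//B3LYP-D3(BJ)/def2-SVP in the gas phase, in electronic energy, above the reactant at its lowest located minimum.

Zero-point energy is the vibrational energy that every molecule retains at absolute zero. With this term in place, the step has a barrier of 40.7 kcal/mol at ωB97M-V/def2-TZVP//B3LYP-D3(BJ)/def2-SVP in the gas phase, in electronic energy with zero-point energy, above the reactant at its lowest located minimum. Read as a shift, the barrier, counted from the reactant at its lowest located minimum, falls by 3.6 kcal/mol when electronic energy with zero-point energy takes the place of electronic energy at B3LYP-D3(BJ)/def2-SVP in the gas phase.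

Next comes the enthalpy, with a barrier of 41.6 kcal/mol at ωB97M-V/def2-TZVP//B3LYP-D3(BJ)/def2-SVP in the gas phase, in enthalpy, above the reactant at its lowest located minimum. As a shift, the barrier, counted from the reactant at its lowest located minimum, falls by 2.7 kcal/mol when enthalpy takes the place of electronic energy at B3LYP-D3(BJ)/def2-SVP in the gas phase.

Free energy in the harmonic treatment brings a barrier of 39.0 kcal/mol at ωB97M-V/def2-TZVP//B3LYP-D3(BJ)/def2-SVP in the gas phase, in free energy (harmonic, 1 atm), above the reactant at its lowest located minimum. Here the shift is this: the barrier, counted from the reactant at its lowest located minimum, falls by 5.3 kcal/mol when free energy (harmonic, 1 atm) takes the place of electronic energy at B3LYP-D3(BJ)/def2-SVP in the gas phase.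

The low modes can be treated separately, and that treatment brings a barrier of 39.6 kcal/mol at ωB97M-V/def2-TZVP//B3LYP-D3(BJ)/def2-SVP in the gas phase, in free energy (low modes after Grimme, 1 atm), above the reactant at its lowest located minimum. Its shift is this: the barrier, counted from the reactant at its lowest located minimum, falls by 4.7 kcal/mol when free energy (low modes after Grimme, 1 atm) takes the place of electronic energy at B3LYP-D3(BJ)/def2-SVP in the gas phase.

A change of standard state is the final variation here. The harmonic treatment then has a barrier of 39.0 kcal/mol at ωB97M-V/def2-TZVP//B3LYP-D3(BJ)/def2-SVP in the gas phase, in free energy (harmonic, 1 M), above the reactant at its lowest located minimum. The treatment of the low modes then has a barrier of 39.6 kcal/mol at ωB97M-V/def2-TZVP//B3LYP-D3(BJ)/def2-SVP in the gas phase, in free energy (low modes after Grimme, 1 M), above the reactant at its lowest located minimum.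

From where does the count start? All the barriers so far start from the reactant at its lowest located minimum. The path also has a minimum of its own at the reactant end, and this is a second starting point. Back in electronic energy and counted from that point, the step has a barrier of 43.6 kcal/mol at ωB97M-V/def2-TZVP//B3LYP-D3(BJ)/def2-SVP in the gas phase, in electronic energy, above the minimum at the reactant end of the path.

Where does the step lead? The step has a reaction energy of 36.3 kcal/mol at B3LYP-D3(BJ)/def2-SVP in the gas phase, in electronic energy, between the minima at the two ends of the path. It also has a reaction energy of 27.8 kcal/mol at ωB97M-V/def2-TZVP//B3LYP-D3(BJ)/def2-SVP in the gas phase, in electronic energy, between the minima at the two ends of the path.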